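Start with the groups around the reacting atoms in `COC[C:4](=[O:9])[C@H:1](C)[Si:5](C)(C)C>>COC/[C:4]([O:9][Si:5](C)(C)C)=[CH:1]/C`: you find a trimethylsilyl group, through Si5, on C1, and C1 also carries a methyl group and a hydrogen, while its neighbour C4 carries O9 and a methoxymethyl group. The step drawn here, read from left to right, is a 1,3-shift of a silyl group from carbon to oxygen. What is the molecule on the left? It is a ketone, with C4 doubly bonded to O9, and C1 is a stereocentre as drawn, with four different partners. And on the right? You have a silyl enol ether, in which O9 links C4 to Si5 and C4 is an alkene carbon. Which bonds are new and which are gone? Si5-O9 is the new bond, and Si5-C1 breaks. C1-C4 rises to a double bond, and C4-O9 drops to a single bond. What do you find at C1 on the product side? It has three partners: C4, its methyl group and its hydrogen, and the stereocentre of the left side is gone. The geometries come from B3LYP-D3(BJ)/def2-SVP and stay the same at both levels; the energies are electronic, in the gas phase; by reaction energy is meant the difference between the reactant and the product, each at its lowest located minimum. At B3LYP/def2-SVP this step's reaction energy is -13.1 kcal/mol; at B3LYP-D3(BJ)/def2-SVP it is -11.2 kcal/mol; the shift is +1.9 kcal/mol. In this class, with 203 steps counted, the shift has a median of +1.4 kcal/mol, eight of ten from +0.2 kcal/mol to +2.8 kcal/mol; this step is among those counted and lies inside that span. For a further step of this class, its reaction energy at B3LYP/def2-SVP plus 1.4 kcal/mol stands for the one at B3LYP-D3(BJ)/def2-SVP; the margin is 1.4 kcal/mol, that span's farthest reach from its median; the margin is on the shift between the two levels alone, not on how accurate either level is. Worked on this step, -13.1 kcal/mol plus 1.4 kcal/mol makes -11.7 kcal/mol, against -11.2 kcal/mol at B3LYP-D3(BJ)/def2-SVP; 0.5 kcal/mol apart, inside the margin.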